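Which bonds have to be made and broken between the labelled atoms of this reaction: `C/[C:8](O)=[C:9](/N)C[CH:5]=[O:1]>>C[C@:8]1(O)[O:1][C@@H:5]2C[C:9]21N`? What changes in this step is this: a carbon-carbon bond forms, a carbon-oxygen bond forms, a carbon-carbon double bond becomes a single bond and a carbon-oxygen double bond becomes a single bond; the class of this step holds steps that start from one molecule, taken from a public data set and computed anew, that share one pattern of such changes with it. For the class it counts which bonds change and which of them share an atom, nothing else in the molecule; no member has more than 9 non-hydrogen atoms.

You have to make C9-C5 and C8-O1. What do you have to break? As drawn, no bond breaks outright: C8-C9 drops to a single bond, and C5-O1 drops to a single bond. Now, what are you starting from? You have one open-chain molecule with eight non-hydrogen atoms. C8 carries a methyl group and a hydroxyl group, and its double bond runs to C9. C9 carries an amino group and a methylene group. That methylene group links C9 to C5, the carbon of an aldehyde, which bears one hydrogen and has O1 as its oxygen. Which atoms react? They are C8, C9, C5 and O1, and at the saddle point these reacting atoms form a ring of four atoms. And what is new in the product? You get two rings that share the C9-C5 bond. One is a four-membered ring of C8, C9, C5 and O1. The other is a three-membered ring of C9, C5 and the methylene carbon. O1 is now an ether oxygen between C8 and C5, and C8 bears O1 beside its methyl and hydroxyl groups.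

Both barriers are electronic energies in the gas phase, counted from the minimum at the reactant end of the path, on geometries from B3LYP-D3(BJ)/def2-SVP. At M06-2X/def2-TZVP this step's barrier is 65.6 kcal/mol, at ωB97M-V/def2-TZVP 64.1 kcal/mol: a move by -1.5 kcal/mol. The class's own record, 118 steps computed alike: a median move of -1.8 kcal/mol, eight of ten from -2.7 kcal/mol to -0.7 kcal/mol: this step lies inside that span. What carries over to a next step computed alike is the barrier at M06-2X/def2-TZVP plus the class's median, with an allowance of 1.1 kcal/mol, as an estimate of the barrier at ωB97M-V/def2-TZVP: the sum lay that near in eight of ten or more of the steps counted. Taken as it is, this step's barrier at M06-2X/def2-TZVP misses the one at ωB97M-V/def2-TZVP by 1.5 kcal/mol; with the median added it reads 63.8 kcal/mol and misses by 0.3 kcal/mol: within the allowance. The 118 steps counted include this step.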